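How high is the barrier of the step `Br/[CH:7]=[CH:5]/[CH:3]=[CH2:6].COc1ccccc1[CH:4]=[O:2]>>COc1ccccc1[C@H:4]1[CH2:6][CH:3]=[CH:5][C@@H:7](Br)[O:2]1`, and what does each level of theory give for it?

The bonds to be made are C6-C4 and C7-O2. The methylene end C6 of the diene `[CH2:6]=[CH:3]/[CH:5]=[CH:7]/Br` closes onto the carbonyl carbon C4 of `COc1ccccc1[CH:4]=[O:2]`, and C7, the end that carries the bromine, closes onto the carbonyl oxygen O2. On the way, C4-O2 drops to a single bond, C6-C3 drops to a single bond and C5-C7 drops to a single bond, while C3-C5 rises to a double bond. The product holds a ring of O2, C4, C6, C3, C5 and C7, six atoms as drawn, with the bromine on C7 and the methoxy-bearing benzene ring on C4.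

The step drawn here, read from left to right, is a hetero-Diels-Alder reaction of a diene with a heterodienophile.

The path between the two sides crosses a saddle point at which the reacting atoms form a ring of six atoms, and its shape is endo. That saddle point and the minima on both sides were optimised at B3LYP-D3(BJ)/def2-SVP. The levels B3LYP-D3(BJ)/def2-TZVP and PBE0-D3(BJ)/def2-TZVP are single points on those geometries. Three questions are open. What barrier does the geometry's own level give? What do the two single-point levels give for this same saddle point? And what is the energy of reaction at each of the three?

Unless something else is named, an energy here is an electronic energy at B3LYP-D3(BJ)/def2-SVP in the gas phase and a barrier is counted from the separated molecules. Beginning with the geometry's own level, the calculation finds a 19.5 kcal/mol barrier above the separated molecules, in electronic energy at B3LYP-D3(BJ)/def2-SVP in the gas phase. Next, with the basis set of the single points, comes a 23.1 kcal/mol barrier above the separated molecules, in electronic energy at B3LYP-D3(BJ)/def2-TZVP//B3LYP-D3(BJ)/def2-SVP in the gas phase. The remaining level, with its own functional on that basis set, gives a 19.5 kcal/mol barrier above the separated molecules, in electronic energy at PBE0-D3(BJ)/def2-TZVP//B3LYP-D3(BJ)/def2-SVP in the gas phase.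

Now the two sides themselves, the separate reactants and the relaxed product. For the whole step the calculation returns a reaction energy of -26.2 kcal/mol between the separate, relaxed molecules of the two sides, in electronic energy at B3LYP-D3(BJ)/def2-SVP in the gas phase. The first single point brings a reaction energy of -19.7 kcal/mol between the separate, relaxed molecules of the two sides, in electronic energy at B3LYP-D3(BJ)/def2-TZVP//B3LYP-D3(BJ)/def2-SVP in the gas phase. The second closes the set with a reaction energy of -28.2 kcal/mol between the separate, relaxed molecules of the two sides, in electronic energy at PBE0-D3(BJ)/def2-TZVP//B3LYP-D3(BJ)/def2-SVP in the gas phase.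

Last come the shifts of the barrier against the geometry's own level, in the same order of levels. Going from B3LYP-D3(BJ)/def2-SVP to B3LYP-D3(BJ)/def2-TZVP//B3LYP-D3(BJ)/def2-SVP, in electronic energy in the gas phase, raises the barrier, counted from the separated molecules, by 3.6 kcal/mol. Going from B3LYP-D3(BJ)/def2-SVP to PBE0-D3(BJ)/def2-TZVP//B3LYP-D3(BJ)/def2-SVP, in electronic energy in the gas phase, moves the barrier, counted from the separated molecules, by 0.0 kcal/mol: the two values count as about the same.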